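Question: how does the hydrogen shift in `NC(=O)[C@H:1]1[CH:4]=[CH:3][CH:9]=[CH:6]1>>NC(=O)[C:1]1=[CH:4][CH:3]=[CH:9][CH2:6]1` run along its path, where does the transition state lie, and what does the climb cost?

The reactant `NC(=O)[CH:1]1[CH:4]=[CH:3][CH:9]=[CH:6]1` is a five-membered carbon ring with two double bonds, drawn as C4-C3 and C9-C6. The one saturated ring carbon is C1. It carries the hydrogen H1 and the carboxamide group, and its ring neighbours are C4 and C6. In the product `NC(=O)[C:1]1=[CH:4][CH:3]=[CH:9][CH2:6]1` the hydrogen sits on C6, which is now the saturated ring carbon, and the carboxamide group stands on a carbon of the diene. Reading the two drawings against each other gives the list of changes. H1-C1 breaks and H1-C6 forms. C1-C4 rises to a double bond and C3-C9 rises to a double bond. C4-C3 drops to a single bond and C9-C6 drops to a single bond. In the transition state the carbonyl group of the carboxamide is turned s-trans to the forming double bond beside it.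

What would one expect from the structures alone? The forecaster pictured a bridged arrangement in which H1 would be shared between C1 and C6 while the ring carbons share the remaining electrons. The forecaster reasoned that such nearly even sharing should let the two bonds to hydrogen change together. It reasoned that the product should lie below the reactant, since the carboxamide group would come into conjugation with the diene. That might pull the transition state toward the reactant side, but the forecaster judged that the cyclic geometry would keep it central. The forecaster thought that the carboxamide group on C1 could steady the electron density left at that carbon as the hydrogen departs, so the barrier was expected to lie somewhat below that of the bare ring. A single transition state with no intermediate was expected, a path of one stage.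

Now the path itself, from the reactant end. Two conventions come in here. For the energies, energies are given in electronic energy at B3LYP-D3(BJ)/def2-SVP in the gas phase, unless something else is named, and a barrier is counted from the minimum at the reactant end of the path. For the bonds, by bond order is meant the Wiberg bond order in the IAO basis, by charge the IAO charge.

Near the start of the stretch the thing to look at is where H1 stands between its two carbons: at 7% of the stretch of the path in which the bonds change the electronic energy at B3LYP-D3(BJ)/def2-SVP in the gas phase is 9.3 kcal/mol above the minimum at the reactant end of the path, with H1-C6 at 1.89 Å (bond order 0.04), H1-C1 at 1.12 Å (0.81).

Next comes the top of the profile. For this shift the calculation finds a barrier in electronic energy above the minimum at the reactant end of the path at B3LYP-D3(BJ)/def2-SVP in the gas phase that comes to 22.7 kcal/mol. On the same geometry the second method returns a barrier in electronic energy above the minimum at the reactant end of the path at ωB97M-V/def2-TZVP//B3LYP-D3(BJ)/def2-SVP in the gas phase that comes to 23.5 kcal/mol. As to the height, the blind forecast of 23.0 kcal/mol for the barrier in electronic energy above the minimum at the reactant end of the path at B3LYP-D3(BJ)/def2-SVP in the gas phase was 0.3 kcal/mol too high, which counts as a hit.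

Where on the path does this top lie? The transition state comes at 51% of the stretch of the path in which the bonds change. The blind forecast that the transition state would be central holds: judged by how far the bond changes have come, the transition state is central.

Beyond the top, look again at the two distances from H1 and at the energy: at 73% of the stretch of the path in which the bonds change the electronic energy at B3LYP-D3(BJ)/def2-SVP in the gas phase is 16.1 kcal/mol above the minimum at the reactant end of the path, with H1-C6 at 1.18 Å (bond order 0.69), H1-C1 at 1.54 Å (0.17).

What remains is the sequence of the two bonds to hydrogen and the form of the path. In the calculation, H1-C1 is half changed at 51% of the stretch of the path in which the bonds change, and H1-C6 is half changed at 55% of that stretch. On the sequence, the blind forecast that the two bonds would change together along the path is left without a verdict here. The forecast that the path would run in one stage holds: along the path the bonds change in one stage.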